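`Cl[C:2]#[N+:6][O-:7].CC[C:8]#[C:9]C(=O)OC`

C2-C9 and O7-C8 are the two bonds to be made in `Cl[C:2]#[N+:6][O-:7].CC[C:8]#[C:9]C(=O)OC>>CC[c:8]1[o:7][n:6][c:2](Cl)[c:9]1C(=O)OC`. The step drawn here, read from left to right, is a 1,3-dipolar cycloaddition of a nitrile oxide to an alkyne.

Which bonds are lost? None is drawn as broken. C2-N6 and C9-C8 are drawn triple on the left and stand as ring bonds on the right, and N6-O7, drawn single between a formally positive nitrogen and a formally negative oxygen, is a ring bond there as well.

What are the two molecules on the left? The first, `[O-:7][N+:6]#[C:2]Cl`, is the nitrile oxide, a chain running from C2 through N6 to O7. The second, `CC[C:8]#[C:9]C(=O)OC`, is the alkyne, with C8 and C9 as its two triple-bonded carbons.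

What stands on the right? The single product, `CC[c:8]1[o:7][n:6][c:2](Cl)[c:9]1C(=O)OC`, is an isoxazole, a ring of five atoms running O7, N6, C2, C9, C8 and closing back on O7, with no formal charge on any atom.

What sits at the reacting atoms? As drawn, C2 bears a chlorine atom, C8 an ethyl group, and C9 a methyl ester group, joined through its carbonyl carbon.

Reaction energies are differences between the separate, relaxed molecules of the two sides; the energies are electronic, in the gas phase; both levels are run on one set of geometries, from B3LYP-D3(BJ)/def2-SVP. This step's reaction energy reads -95.0 kcal/mol at M06-2X/def2-TZVP and -100.4 kcal/mol at ωB97M-V/def2-TZVP; that is a shift of -5.4 kcal/mol. Over 231 counted steps of this class, the same change of level shifts the reaction energy by -4.8 kcal/mol in the median, by -5.4 kcal/mol to -3.9 kcal/mol in eight of ten; among those counted, this step lies at the lower end of that span. For a further step of this class, the estimate of the reaction energy at ωB97M-V/def2-TZVP is the value at M06-2X/def2-TZVP less 4.8 kcal/mol, allowing 0.9 kcal/mol, that span's farthest reach from its median; such a margin covers the move from one level to the other and says nothing of the error left at the second. Worked on this step, -95.0 kcal/mol less 4.8 kcal/mol makes -99.8 kcal/mol; the value computed at ωB97M-V/def2-TZVP is -100.4 kcal/mol, 0.6 kcal/mol away, inside the margin.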